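What does it take to drive `CCC(=O)[C:6]1=[C:5](C(=O)OC)[C@H:1]2O[C@@H:9]1[CH:4]=[CH:2]2>>CCC(=O)[C:6]#[C:5]C(=O)OC.o1[cH:1][cH:2][cH:4][cH:9]1`, and how does its transition state look?

Looking at the structures alone, the forecaster thought the whole change would come as one event. The oxygen-bridged ring would collapse into furan, and C5 and C6 would draw in their remaining electrons to make the triple bond.

The step drawn here, read from left to right, is a retro-Diels-Alder loss of an alkyne from a 7-oxanorbornadiene to a furan.

Before we follow that reasoning further, read the drawing with me. The molecule on the left is bicyclic, and one oxygen bridges C1 and C9. Two carbon bridges also link C1 and C9. One runs through C2 and C4, which share a double bond. The other runs through C5 and C6, which share a double bond too. The ester group sits on C5, and the propionyl ketone sits on C6. On the right stand two molecules, furan and the alkyne that carries both carbonyl groups. Two bonds break, C1-C5 and C9-C6. In the furan ring, C1-C2 and C4-C9 gain double-bond character, and C2-C4 drops to a single bond. C6-C5 is drawn double on the left and triple on the right.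

Now back to the forecaster, starting with the height of the step. The forecaster expected several features to ease it. It reasoned that furan should pay out its stabilization as the saddle point came near. It thought both carbonyl groups should conjugate with the developing triple bond and should stabilize the charge separation as the ring opened. The bridging oxygen was thought to compress the angles at C1 and C9, and the forecaster reasoned that releasing them should assist the cleavage too. The forecaster expected the barrier to come down on all these counts.

Next came the geometry of the saddle point. The forecaster expected both breaking bonds to be stretched past a normal single bond. It reasoned that the two carbonyl groups would differ in strength, so that a mild unevenness should appear. It expected C9-C6 to be somewhat longer because the ketone should stabilize negative character on C6 better than the ester could on C5. The forecaster judged that C1-C5 would lag. The forecaster concluded that the transition state would be central because the breaking bonds should be extended but unfinished and the furan ring only partly formed.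

Now let us open the calculation, and take the energy of the step. Unless something else is named, an energy here is an electronic energy at ωB97M-V/def2-TZVP on geometries from B3LYP-D3(BJ)/def2-SVP in the gas phase, and a barrier is counted from the reactant at its lowest located minimum. For the step as a whole, the calculation gives a reaction energy of 23.2 kcal/mol in electronic energy between the separate, relaxed molecules of the two sides at ωB97M-V/def2-TZVP//B3LYP-D3(BJ)/def2-SVP in the gas phase. The climb is a barrier in electronic energy above the reactant at its lowest located minimum at ωB97M-V/def2-TZVP//B3LYP-D3(BJ)/def2-SVP in the gas phase that comes to 40.6 kcal/mol. The blind forecast of 27.0 kcal/mol for the barrier in electronic energy above the reactant at its lowest located minimum at ωB97M-V/def2-TZVP//B3LYP-D3(BJ)/def2-SVP in the gas phase came out 13.6 kcal/mol too low. Along that climb, the path runs in one stage.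

Now the two breaking bonds, one side of the ring at a time. The ester side has C1-C5 measuring 1.55 Å at the reactant end of the path, and the saddle point has C1-C5 measuring 1.98 Å at the transition state. The forecast of 2.17 Å for C1-C5 came out 0.19 Å too long. The ketone side has C9-C6 measuring 1.55 Å at the reactant end of the path, and the saddle point has C9-C6 measuring 2.40 Å at the transition state. The forecast of 2.26 Å for C9-C6 came out 0.14 Å too short, which counts as a hit.

Lengths tell one part of the story, and electron counts between atoms tell another. By bond order is meant the Wiberg bond order in the IAO basis, by charge the IAO charge, at B3LYP-D3(BJ)/def2-SVP. The breaking pair stands with C1-C5 with a bond order of 0.47 at the transition state and C9-C6 with a bond order of 0.26. The ring of the coming furan has C1-C2 with a bond order of 1.27, C4-C9 with a bond order of 1.36 and C2-C4 with a bond order of 1.53. The coming alkyne has C6-C5 with a bond order of 2.23.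

How far have the breaking bonds come? C1-C5 has covered 51% of the way to its product bond order, and C9-C6 has covered 73% of the way to its product bond order. At the transition state, C9-C6 is further along than C1-C5. The two breaking bonds have made 62% of their change in bond order on average at the transition state. As to the position of the saddle point on the path, the blind forecast that the transition state would be central does not hold: the saddle point is late.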